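Look at the drawing you have in front of you: `c1[cH:4][c:2]([c:6](cc1)[CH2:5]O[C@@H]1COc2nc(cn2C1)[N+](=O)[O-])-[c:9]1[c:10]([O:8]C(F)(F)F)ccc[cH:3]1`. Begin at the nitro group on the imidazole ring, which is fused to a saturated ring holding an oxygen. From a carbon of that saturated ring, an ether oxygen leads out to a methylene carbon, and that carbon sits on the first benzene ring. Walk on and you reach C2-C9, the bond joining this ring to a second benzene ring, which carries a trifluoromethoxy group. What moves here? You turn one ring against the other about that bond. The motion is a biaryl-type turn through the plane. Which atoms guard the axis? Of the four atoms beside the axis, C10 bears an ether oxygen, C3 bears a hydrogen, C6 bears a methylene carbon and C4 bears a hydrogen. The origin of both energies and geometries is a neural network potential named OrbMol v2.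

Working from the drawing alone, a forecaster judged the flat passage the favourable one, with each substituent meeting a hydrogen and neither substituent meeting the other. No bulky group had to slide past another bulky group, so the barrier was thought moderate, well short of locking the axis. The methylene was taken as the harder contact, a tetrahedral carbon with hydrogens of its own, although its ether arm could turn out of the plane. The oxygen seemed small, and its trifluoromethyl group was thought to sit roughly perpendicular to the ring, clear of the contact. The forecaster pictured the central bond stretching, the outer bonds splaying and the rings puckering to relieve part of the strain, with conjugation offering only a small offset. The estimate was placed a little below that for a dimethyl analogue, on account of the small oxygen. For the start, the rings were pictured as strongly twisted yet short of perpendicular, pulled back by residual conjugation and the modest size of the oxygen.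

What did the calculation find? At the transition state C6 faces C3 and C4 faces C10. The twist of one ring against the other is about 80° at the start, 4° at the saddle point and about 65° at the end. And the forecast for the start? On the twist at the start the forecaster offered 66°, which is about 14° too narrow. Now watch the contacts. Where C6 passes C3, H5···H3 closes to 1.78 Å in the transition state. At the saddle point, where C4 meets C10, H4···O8 is down to 1.99 Å. Next, look at the framework around the axis. At the start C2-C9 is 1.49 Å, at the transition state 1.51 Å, at the end 1.49 Å. The angle C6-C2-C9 is 121° at the start, 125° in the transition state and 122° at the end. What does the passage cost you? The measure is gas-phase electronic energy, from the starting minimum, save where noted. You pay a barrier of 15.6 kcal/mol in electronic energy. The path began from a single initial conformer. And the forecast for that cost? For the barrier in electronic energy the forecast stood at 9.5 kcal/mol, 6.1 kcal/mol too low. Counted from the start, the final form is 1.1 kcal/mol higher in electronic energy. You then face a return barrier of 14.5 kcal/mol in electronic energy. The potential imitates ωB97M-V with def2-TZVPD. With thermal terms added, the calculation gives 17.1 kcal/mol as the free energy of activation at 298 K (low modes treated after Grimme). In free energy at 298 K, the end minus the start is 1.0 kcal/mol. Keep one last limit in mind. The passage with C6 facing C10 was not computed.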